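Bonds to make and break, by atom label, start from the drawing: `CC[C:5](C)=[C:1]=O.C1[CH:8]=[CH:3]1>>CC[C@@:5]1(C)[C:1](=O)[C@@H:8]2C[C@H:3]12`. As drawn, from left to right, this step is a [2+2] cycloaddition of a ketene with an alkene to a cyclobutanone. Two molecules stand on the left. The ketene is `CC[C:5](C)=[C:1]=O`: C1 is its central carbon, double-bonded to oxygen on one side and to C5 on the other, and C5 carries a methyl and an ethyl group. The alkene is cyclopropene, `[CH:3]1=[CH:8]C1`, a three-membered ring. Its double bond is C8-C3, each of those carbons has one hydrogen, and the ring's methylene links them. New on the right: C5-C3 forms and C1-C8 forms. Gone are two double bonds: C5-C1 drops to a single bond, and C8-C3 drops to a single bond. The product, `CC[C@@:5]1(C)[C:1](=O)[C@@H:8]2C[C@@H:3]21`, is a bicyclic ketone, a four-membered ring sharing one edge with a three-membered ring. The four-membered ring runs C5, C1, C8, C3, and the methylene bridges C8 and C3. C5 now holds methyl, ethyl, C1 and C3. The drawing gives C5, C8 and C3 defined configurations. Both levels are run on one set of geometries, from B3LYP-D3(BJ)/def2-SVP; each reaction energy is taken between the separate, relaxed molecules of the two sides; the comparison is of electronic energies in the gas phase. At M06-2X/def2-TZVP this step's reaction energy is -53.4 kcal/mol; at ωB97M-V/def2-TZVP it is -57.0 kcal/mol; the shift is -3.6 kcal/mol. Within the class, over 85 counted steps, the median shift is -2.9 kcal/mol and eight of ten fall between -3.6 kcal/mol and -2.5 kcal/mol; this step, one of those counted, lies at the lower end of that span. Given a further step of the class, take 2.9 kcal/mol off its reaction energy at M06-2X/def2-TZVP to estimate the one at ωB97M-V/def2-TZVP, allowing 0.7 kcal/mol (how far the span above reaches from its median); what the margin covers is the shift's spread among the counted steps, not the error of either level. Applied to this step, the rule turns -53.4 kcal/mol into -56.3 kcal/mol (less 2.9 kcal/mol); the calculation at ωB97M-V/def2-TZVP has -57.0 kcal/mol, 0.7 kcal/mol away, inside the margin.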